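Good morning, everyone. Start with me at the reactant end of the path, where every bond is still as drawn. Here is the reaction, labels included: `CS(=O)(=O)[N:2]=[N+:9]=[N-:8].CC(C)[C:5]#[CH:4]>>CC(C)[c:5]1[n:2](S(C)(=O)=O)[n:9][n:8][cH:4]1`. The step drawn here, read from left to right, is a 1,3-dipolar cycloaddition of an azide to an alkyne.

Take the left-hand side atom by atom. The azide `CS(=O)(=O)[N:2]=[N+:9]=[N-:8]` is a chain of three nitrogen atoms: N2, N9 and N8. N2 carries the methylsulfonyl group through its bond to sulfur, N9 stands in the middle, and N8 sits at the free end of the chain. The alkyne `[CH:4]#[C:5]C(C)C` is the second molecule. Its triple bond joins C5 and C4. C5 carries the isopropyl group, and C4 carries the hydrogen atom.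

Now read the right-hand side the same way. Two bonds form, N2-C5 and N8-C4, and a ring of five atoms closes, made up of N2, N9, N8, C4 and C5. The methylsulfonyl group stays on N2, the isopropyl group stays on C5, and C4 keeps its hydrogen atom. Notice which ends meet in the product as drawn: N2 with C5, and N8 with C4. Keep those four labels in your head, since you will need them all the way along.

You now know where the atoms have to go, and what remains open is how the energy and the distances run on the way there. Two conventions cover everything that comes next. Unless something else is named, an energy here is an electronic energy at B3LYP-D3(BJ)/def2-SVP in the gas phase and a barrier is counted from the complex of the two partners. The charges are IAO charges and the bond orders are of Wiberg's kind, in the IAO basis. The path runs in one stage.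

How far apart are N2 and C5, and N8 and C4, near the start of the stretch? 2% into the stretch of the path in which the bonds change, the electronic energy at B3LYP-D3(BJ)/def2-SVP in the gas phase stands at 13.5 kcal/mol above the complex of the two partners; N2-C5 is 2.51 Å long (bond order 0.06), N8-C4 is 2.48 Å long (0.08).

Where does the transition state lie? The transition state comes at 28% of the stretch of the path in which the bonds change.

How high does it stand? The calculation finds a barrier that comes to 19.1 kcal/mol above the complex of the two partners, in electronic energy at B3LYP-D3(BJ)/def2-SVP in the gas phase. Right beside it goes a barrier that comes to 22.5 kcal/mol above the complex of the two partners, in electronic energy at ωB97M-V/def2-TZVP//B3LYP-D3(BJ)/def2-SVP in the gas phase.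

And how far have the two forming bonds come at this saddle point? At the transition state the two forming bonds stand, on average, at 21% of their change in bond order; under 40% counts as early and over 60% as late, so it is early; the per cent of the stretch measures something else, the place on the way.

Go back now to N2-C5 and N8-C4 at that same point. 28% into the stretch of the path in which the bonds change, the electronic energy at B3LYP-D3(BJ)/def2-SVP in the gas phase stands at 19.1 kcal/mol above the complex of the two partners; N2-C5 is 2.30 Å long (bond order 0.21), N8-C4 is 2.10 Å long (0.34).

At 28% of that stretch the path is not yet at its end: the energy there lies 80.7 kcal/mol above the minimum at the product end of the path. Overall you have a reaction energy of -61.6 kcal/mol between the minima at the two ends of the path, in electronic energy at B3LYP-D3(BJ)/def2-SVP in the gas phase.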